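Which bonds change in the step `C[NH:4][CH:3](C)[CH:5]=O>>C/[N:4]=[CH:3]/C.O=[CH2:5]`, and what margin belongs to its barrier on a further step of the same class?

In the reactant, an amino aldehyde, C3 carries a methyl group and one hydrogen beside its bonds to N4 and C5. N4 is a secondary amine nitrogen that bears a methyl group and H4. C5 is the aldehyde carbon, with a double bond to oxygen and a hydrogen of its own. A class here gathers steps in which the same bonds change; in this step a carbon-hydrogen bond forms, a carbon-carbon bond breaks, a hydrogen-nitrogen bond breaks and a carbon-nitrogen single bond becomes a double bond; its fellow members are steps that start from one molecule, from two public data sets, recomputed here. Membership goes by the changing bonds and by which of them share an atom, not by what else the molecule bears; the largest member has 9 non-hydrogen atoms.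

One molecule gives two. H4 is bonded to N4 in the reactant and to C5 in the product: N4-H4 breaks and C5-H4 is the new bond. C3-C5, which joins the amine-bearing carbon to the aldehyde carbon, breaks in the same step. C3-N4, a single bond in the reactant, rises to a double bond. At the saddle point C3, N4, H4 and C5 form a ring of four atoms. The products are the imine `C/[CH:3]=[N:4]/C`, whose new double bond joins C3, bearing a methyl group and one hydrogen, to N4, bearing a methyl group alone, and formaldehyde `[CH2:5]=O`, in which C5 bears two hydrogens, the former H4 among them.

In this class one molecule passes through the saddle point; level, geometries and harmonic frequencies: B3LYP-D3(BJ)/def2-SVP; an ideal gas, 298.15 K, 1 atm; barriers count from the minimum at the reactant end of the path. Zero-point energy, thermal enthalpy and entropy all change on the way up; the first two changes, and minus the temperature times the third, make the electronic barrier a free energy of activation. This step's barrier is 77.8 kcal/mol in electronic energy and 74.8 kcal/mol in free energy: a correction of -3.0 kcal/mol. 163 of this class's steps give a median correction of -5.2 kcal/mol; their middle four fifths span -7.4 kcal/mol to -3.5 kcal/mol; the step told here lies over that range. A margin of 2.2 kcal/mol around the electronic barrier less 5.2 kcal/mol took in at least four in five of these steps: keep it for a further step. On this step the rule predicts 72.6 kcal/mol, the calculation finds 74.8 kcal/mol, 2.2 kcal/mol away, inside the margin; the margin is the greater distance from the median to an end of the range, so a step past the end nearer the median may still fall inside it.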